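What do the drawn structures put on the reacting atoms? The reaction as drawn is `C=CC1=C([C@@](OCC(F)(F)F)([O-:8])[NH+:9]2CCCC2)N2C(=O)[C@@H](NC(=O)Cc3csc(N)n3)[C@H]2SC1.c1cc[nH:1][c:10](=[O:5])c1>>C=CC1=C([C@@](OCC(F)(F)F)([OH:8])[N:9]2CCCC2)N2C(=O)[C@@H](NC(=O)Cc3csc(N)n3)[C@H]2SC1.c1cc[n:1][c:10]([OH:5])c1`. In the substrate, O8 carries the formal negative charge, and its carbon also bears a trifluoroethoxy group and N9. That nitrogen belongs to a five-membered ring and carries H9 and the formal positive charge. In the pyridone, N1 carries H1 and is bonded to C10, which bears O5 as a carbonyl oxygen.

Comparing the two sides settles what must change. Two bonds form, O8-H1 and H9-O5, and two break, N9-H9 and N1-H1. This is a proton relay through 2-pyridone that turns a zwitterionic tetrahedral adduct into the neutral one.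

The drawing says nothing about where the two hydrogens stand at the saddle point, so the bonds that break need a reference. What are they like in the reactants? The calculation has an N9-H9 distance of 1.04 Å at the reactant end of the path and an N1-H1 distance of 1.05 Å at the reactant end of the path.

Is H1 nearer N1 or O8 at the saddle point? The optimised structure has an O8-H1 distance of 1.15 Å at the transition state beside an N1-H1 distance of 1.34 Å at the transition state. And H9, between N9 and O5? There the structure has an N9-H9 distance of 1.10 Å at the transition state and an H9-O5 distance of 1.49 Å at the transition state. Against these stand an O8-H1 distance of 0.99 Å at the product end of the path and an H9-O5 distance of 1.00 Å at the product end of the path.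

Distances alone leave open how far each bond has changed. For that question, bond orders are Wiberg's, from GFN2-xTB. For H1, the saddle point shows a bond order of 0.50 for O8-H1 at the transition state and a bond order of 0.37 for N1-H1. For H9, it shows a bond order of 0.69 for N9-H9 and a bond order of 0.19 for H9-O5.

What about the pyridone's own carbon-oxygen bond? O5-C10 is drawn double in the pyridone and single in the product. The saddle point has a bond order of 1.39 for O5-C10 at the transition state.

How high is the barrier? Here, unless the sentence names something else, read every energy as electronic energy from OrbMol v2 in the gas phase and every barrier as measured from the minimum at the reactant end of the path; at that end the molecules lie together as one complex. Geometries and energies come from OrbMol v2, a neural network potential. This step has a barrier that comes to 4.3 kcal/mol. Where does the step finish? It comes out with a -3.7 kcal/mol reaction energy between the minima at the two ends of the path, where the products lie together as one complex. Only one starting conformer was followed. The potential was trained to reproduce ωB97M-V/def2-TZVPD. To match DFT on steps of this kind, the energy of the saddle point was lowered by three tenths of a kcal/mol.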